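On the left of `C[C:5](=O)[O:4]/[CH:2]=[N:7]/CC#N>>C[C:5](=O)[N:7](CC#N)[CH:2]=[O:4]`, an acetyl group sits on O4, one hydrogen sits on C2, and a cyanomethyl group sits on N7. The step drawn here, read from left to right, is a Mumm rearrangement. The starting material is an open chain: the acetyl carbon C5 carries a methyl group and a carbonyl oxygen and has a single bond to O4, O4 is bonded to C2, and C2 has a double bond to N7. The product is an imide: N7 carries three carbon groups, namely the acetyl group, a formyl group and the cyanomethyl group. N7-C5 is the new bond and O4-C5 is lost: C5 passes from O4 to N7. C2-O4 rises to a double bond, and O4 becomes the oxygen of the formyl group. C2-N7 drops to a single bond. The energies are electronic, in the gas phase; reaction energies are differences between the reactant and the product, each at its lowest located minimum; the geometries come from B3LYP-D3(BJ)/def2-SVP and stay the same at both levels. For this step the calculation gives a reaction energy of -18.0 kcal/mol at B3LYP-D3(BJ)/def2-SVP and of -14.9 kcal/mol at ωB97M-V/def2-TZVP; the shift is +3.1 kcal/mol. In this class, with 147 steps counted, the shift has a median of +2.3 kcal/mol, eight of ten from +1.5 kcal/mol to +3.1 kcal/mol; this step is among those counted and lies at the upper end of that span. As to a further step of the class, add 2.3 kcal/mol to the value at B3LYP-D3(BJ)/def2-SVP, and the result estimates its reaction energy at ωB97M-V/def2-TZVP, give or take 0.8 kcal/mol, as far as that span reaches from the median; the margin tells how well the one level can stand in for the other in this class, not how accurate either is. On this step: -18.0 kcal/mol plus 2.3 kcal/mol gives -15.7 kcal/mol; the calculation at ωB97M-V/def2-TZVP has -14.9 kcal/mol, 0.8 kcal/mol away, inside the margin.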